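As drawn, the reactant `[H]/[N:6]=[C:5](\N)[CH:4](N)[NH2:2]` is an amidine joined to a carbon that bears two amino groups. C5 carries the imine nitrogen N6, one amino group and the bond to C4. C4 carries one hydrogen, the amino nitrogen N2 and a further amino group. In the product `N[C:5]1([NH2:2])[NH:6][CH:4]1N`, C4, C5 and N6 are the members of a three-membered ring, and N2 stands on C5.

The drawn structures fix what must happen in this one step. C4-N2 breaks and C5-N2 forms, so the amino group moves from one carbon to its neighbour. C4-N6 forms, which closes the ring of the product, and C5-N6 drops to a single bond. At the saddle point the reacting atoms C4, C5, N2 and N6 form a ring of four atoms.

The saddle point and the minima on both sides of it were optimised at B3LYP-D3(BJ)/def2-SVP, and each other level enters as a single point on those geometries. How high is the barrier at the level of the geometries? What do the other two levels give for it, and what for the reaction energy? How does the barrier move when the level changes?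

A convention is needed for the energies: barriers are counted from the minimum at the reactant end of the path; unless something else is named they are given in electronic energy, in the gas phase, at B3LYP-D3(BJ)/def2-SVP. For the barrier the calculation gives the following: with the saddle point and the minima on both sides kept as optimised at B3LYP-D3(BJ)/def2-SVP, the barrier in electronic energy above the minimum at the reactant end of the path in the gas phase comes to 64.5 kcal/mol at B3LYP/def2-SVP, 64.3 kcal/mol at M06-2X/def2-TZVP and 64.3 kcal/mol at B3LYP-D3(BJ)/def2-SVP.

The reaction energies are taken in the same order of levels. Without the dispersion term the calculation gives a reaction energy of 27.1 kcal/mol in electronic energy between the minima at the two ends of the path at B3LYP/def2-SVP//B3LYP-D3(BJ)/def2-SVP in the gas phase. The level of the geometries gives a reaction energy of 27.4 kcal/mol in electronic energy between the minima at the two ends of the path at B3LYP-D3(BJ)/def2-SVP in the gas phase. The other functional, with its own basis set, gives a reaction energy of 24.1 kcal/mol in electronic energy between the minima at the two ends of the path at M06-2X/def2-TZVP//B3LYP-D3(BJ)/def2-SVP in the gas phase.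

There remain the shifts of the barrier against the level of the geometries. As for the dispersion term, at B3LYP-D3(BJ)/def2-SVP, in electronic energy, the D3(BJ) dispersion term moves the barrier, counted from the minimum at the reactant end of the path, by 0.2 kcal/mol, which counts as about the same. As for the change of functional and basis set, going from B3LYP-D3(BJ)/def2-SVP to M06-2X/def2-TZVP//B3LYP-D3(BJ)/def2-SVP, in electronic energy in the gas phase, moves the barrier, counted from the minimum at the reactant end of the path, by 0.0 kcal/mol, which counts as about the same.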